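Notes to self, for when I come back to this one. At the reactant end of the path there are two molecules with no bond between them, and the step as drawn is `[N-:2]=[N+:9]=[O:7].Fc1ccccc1[C:1]#[CH:8]>>Fc1ccccc1-[c:1]1[n:2][n:9][o:7][cH:8]1`. As drawn, from left to right, this step is a 1,3-dipolar cycloaddition of nitrous oxide to an alkyne.

Take the three-atom molecule first. N2 is the terminal nitrogen and carries the formal negative charge, N9 is the central nitrogen and carries the formal positive charge, and O7 stands at the other end, doubly bonded to N9. In the other molecule, C1 and C8 are joined by a triple bond. C8 carries the hydrogen, and C1 carries the benzene ring, whose fluorine stands on the ring carbon next to the one attached to C1.

Now the drawn product. It holds a new five-membered ring, and going round it gives C1, C8, O7, N9, N2 and back to C1. Two bonds form: O7-C8 closes one side of the ring, N2-C1 closes the other. So O7 ends up on the carbon with the hydrogen, and N2 on the carbon with the benzene ring. The fluorinated ring is drawn alike on both sides.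

Conventions for what comes next: unless something else is named, barriers are counted from the complex of the two partners and given in electronic energy, in the gas phase, at B3LYP-D3(BJ)/def2-SVP. By bond order is meant the Wiberg bond order in the IAO basis, by charge the IAO charge.

Where on the way does the transition state lie? The transition state comes at 34% of the stretch of the path in which the bonds change. At that saddle point the atoms to look at are O7 with C8 and N2 with C1, and once 34% of the stretch of the path in which the bonds change lies behind, the electronic energy at B3LYP-D3(BJ)/def2-SVP in the gas phase has come to 29.6 kcal/mol above the complex of the two partners; O7-C8 measures 2.04 Å (bond order 0.33), N2-C1 measures 2.09 Å (0.35).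

How high is the climb to it? The calculation gives a 29.6 kcal/mol barrier above the complex of the two partners, in electronic energy at B3LYP-D3(BJ)/def2-SVP in the gas phase. Beside that number stands a 33.0 kcal/mol barrier above the complex of the two partners, in electronic energy at ωB97M-V/def2-TZVP//B3LYP-D3(BJ)/def2-SVP in the gas phase.

How far have the bond changes come there? Judged by how far the bond changes have come at the transition state, 28% on average (under 40% early, over 60% late), the transition state is early; the per cent of the stretch says where it lies on the way, which is another measure. Which new bond has come further at that point? At the transition state, N2-C1 and O7-C8 are about equally far along.

And along the path, do the two new bonds change together or one after the other? Along the path N2-C1 and O7-C8 change together. The path has a single stage. Where does each new bond reach the middle of its change? N2-C1 reaches half of its change at 53% of the stretch of the path in which the bonds change, and O7-C8 reaches half of its change at 55% of that stretch.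

Then take O7 with C8 and N2 with C1 again, and once 98% of the stretch of the path in which the bonds change lies behind, the electronic energy at B3LYP-D3(BJ)/def2-SVP in the gas phase has come to 29.2 kcal/mol below the complex of the two partners; O7-C8 measures 1.39 Å (bond order 1.12), N2-C1 measures 1.45 Å (1.14).

From the point at 98% of that stretch the energy has 8.5 kcal/mol yet to fall to the minimum at the product end of the path. For the step as a whole, the computed figure is a -37.7 kcal/mol reaction energy between the minima at the two ends of the path, in electronic energy at B3LYP-D3(BJ)/def2-SVP in the gas phase.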